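Student: How high is the barrier when these two molecules close a ring, and what does the transition state look like?

Tutor: Let me begin with what a forecaster thought on seeing nothing but the drawn structures. The forecaster reasoned that this would be a cycloaddition in which a four-carbon chain and a two-carbon unit close a ring through two new bonds. The forecaster judged the methoxy group to be a donor at one end of the chain and the two carbonyl groups to be acceptors beside the two-carbon unit. The pair was expected to be electronically well suited to each other, so the barrier should come out well below that of a pair without such groups. The forecaster also argued that counting from the separated molecules would fold the stabilisation of the first encounter into the figure.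

On the geometry, the forecaster reasoned that the donor would make the two new bonds unequal. The carbon carrying the methoxy group was mistaken for the more nucleophilic end (which in such a chain is the far, unsubstituted end), so its bond was expected to be the shorter of the two at the saddle point. The bond from the unsubstituted end was expected to be the longer one. Finally, the forecaster thought that a strongly exothermic reaction between well-suited partners should pass its saddle point early.

Now the names, and then the calculation. To fix who is who, partner A is `[CH2:4]=[CH:3]/[CH:2]=[CH:1]/OC`, which bears C1, C2, C3 and C4, and partner B is `CN1C(=O)[CH:6]=[CH:5]C1=O`, which bears C5 and C6. Read off the drawing: C1 bears the methoxy group, C4 is the methylene end, and C5 and C6 each stand next to a carbonyl carbon of the five-membered imide ring. C4-C6 forms and C1-C5 forms. C3-C2 rises to a double bond, while C4-C3, C2-C1 and C6-C5 each drop to a single bond. The reacting atoms make a ring of six at the transition state, and the approach studied is the exo one.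

Take the geometry bond by bond. For the methylene end, the optimised saddle point has C4-C6 measuring 2.11 Å at the transition state. Set against that length, the forecast of 2.45 Å for C4-C6 is 0.34 Å longer than the calculated value. At the methoxy-bearing end the same structure shows C1-C5 measuring 2.50 Å. The forecast of 2.15 Å for C1-C5 is 0.35 Å shorter than the calculated value.

How far have the bonds changed at that point? A word on definitions is needed here: the bond orders are of Wiberg's kind, in the IAO basis and the charges are IAO charges, at B3LYP-D3(BJ)/def2-SVP. By that count, C4-C6 stands at 43% of its change in bond order at the transition state, and C1-C5 stands at 23% of its change in bond order. The overall figure is this: on average the two forming bonds stand at 33% of their change in bond order. Where the saddle point lies on the path is the next question: the blind forecast that the transition state would be early holds: the saddle point is early.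

The charge moved between the two molecules can be followed as well: partner A has given up 0.22 e of charge at the transition state.

That leaves your question about the height. The convention comes before any energy: what follows is electronic energy at PBE0-D3(BJ)/def2-TZVP on geometries from B3LYP-D3(BJ)/def2-SVP in the gas phase wherever nothing else is named, with each barrier counted from the separated molecules. For the whole reaction the computed result is a reaction energy of -45.5 kcal/mol in electronic energy between the separate, relaxed molecules of the two sides at PBE0-D3(BJ)/def2-TZVP//B3LYP-D3(BJ)/def2-SVP in the gas phase. The climb to the saddle point is a barrier in electronic energy above the separated molecules at PBE0-D3(BJ)/def2-TZVP//B3LYP-D3(BJ)/def2-SVP in the gas phase that comes to 8.0 kcal/mol. On this height, the blind forecast of 10.0 kcal/mol for the barrier in electronic energy above the separated molecules at PBE0-D3(BJ)/def2-TZVP//B3LYP-D3(BJ)/def2-SVP in the gas phase lies 2.0 kcal/mol over the calculated value and counts as a hit.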